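`O=c1o[cH:6][c:9](C(F)(F)F)[cH:5][cH:2]1.c1coc([C:8]#[CH:7])c1>>O=C1O[C@H:6]2[C:9](C(F)(F)F)=[CH:5][C@@H:2]1[CH:7]=[C:8]2c1ccco1`

`O=c1o[cH:6][c:9](C(F)(F)F)[cH:5][cH:2]1.CC(C)(C)[C:8]#[CH:7]>>CC(C)(C)[C:8]1=[CH:7][C@H:2]2C(=O)O[C@@H:6]1[C:9](C(F)(F)F)=[CH:5]2`

The two reactions shown share their class: either one, taken from left to right as drawn, is a Diels-Alder reaction of a 2-pyrone with an alkyne.

One swap between the two drawings: the group on C8 is 2-furyl in the 2-furyl member and tert-butyl in the tert-butyl member. Left-hand side, in each member: two separate molecules. One is the pyrone, whose ring runs from the carbonyl carbon through the ring oxygen and then C6, C9, C5 and C2 back to the carbonyl carbon, with a trifluoromethyl group on C9. The other is a terminal alkyne, with hydrogen on C7 and the varied group on C8. Right-hand side, in each member: one bicyclic lactone. The new bonds, the same in both members, are C2-C7 and C6-C8. As drawn, no connection between two atoms is gone. C2-C5 drops to a single bond, C9-C6 drops to a single bond, and C5-C9 rises to a double bond. C7-C8 is a triple bond on the left-hand side and a double bond on the right-hand side. The new carbocycle has six members, and the carbonyl carbon and ring oxygen span it as a two-atom bridge. On both sides the varied group sits directly on C8, an atom whose bonds change. On the right-hand side, C8 is bonded to C6 through a new bond and to C7 through the double bond.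

The reaction energies compared come from the single level B3LYP-D3(BJ)/def2-SVP, for the gas phase; for both members the reaction energy is taken between the separate, relaxed molecules of the two sides, right-hand side less left-hand side; the same structures, optimised at B3LYP-D3(BJ)/def2-SVP, are used for both kinds of energy, and the harmonic frequencies come from that level; two reaction energies within 1.0 kcal/mol of each other are too close to call; otherwise the more negative one is named as the lower; zero-point correction means adding, for each molecule, the energy that its harmonic vibrations keep at absolute zero. In electronic energy, -41.1 kcal/mol is computed as the reaction energy of the 2-furyl member, -40.3 kcal/mol as that of the tert-butyl member, 0.8 kcal/mol from each other: no lower member is named. For the reaction energy in the zero-point-corrected energy the calculation returns -36.9 kcal/mol for the 2-furyl member and -35.8 kcal/mol for the tert-butyl member, so that the 2-furyl member lies 1.1 kcal/mol lower. On paper, the tert-butyl member's reaction forwards and the 2-furyl member's backwards add up to an exchange, whose energy is the tert-butyl member's reaction energy less the 2-furyl member's. From electronic energy to the zero-point-corrected energy, +4.2 kcal/mol is the shift of the 2-furyl member's reaction energy and +4.5 kcal/mol that of the tert-butyl member's; the difference reads +0.8 kcal/mol in electronic energy and +1.1 kcal/mol in the zero-point-corrected energy and so changes by 0.3 kcal/mol. For this class the count runs over 533 pairs, which draw on 315 reactions: by size, reaction energies shift by 4.2 kcal/mol in the median and differences change by 0.2 kcal/mol; eight in ten differences change by no more than 0.6 kcal/mol; 414 pairs can be ranked in electronic energy, and in the zero-point-corrected energy the ranking is unchanged in 393, reversed in none and lost, as too close, in 21; the pairs counted for the class include this pair. On a further pair from this class, take the difference as it stands in electronic energy and use that value in the zero-point-corrected energy: eight pairs out of ten stay within 0.6 kcal/mol; of the 414 ranked pairs the ranking survives in 393; one reaction energy alone shifts by 4.2 kcal/mol in the median, at least double the 0.2 kcal/mol of a difference; what is measured is the change of the kind of energy, not the error of the harmonic treatment. Held against that rule, this pair's difference changes by 0.3 kcal/mol, within the rule's 0.6 kcal/mol; and a ranking is possible in the zero-point-corrected energy (the 2-furyl member lower) but not in electronic energy.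

How often such an estimate holds was counted on some computed cases of the class; for further cases it may hold less often.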